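`N#CC[N:1]=[N+:2]=[N-:8].COC(=O)C[C:7]#[C:6]C`

What happens to the barrier of an azide-alkyne ring closure when one group on the alkyne is exchanged and everything else stays as it was?

Both reactions start from the same azide, `N#CC[N:1]=[N+:2]=[N-:8]`, which carries a cyanomethyl group on N1. Its partner is an alkyne with a methyl group on C6 and the varied group on C7. With labels, one reaction is `N#CC[N:1]=[N+:2]=[N-:8].COC(=O)C[C:7]#[C:6]C>>COC(=O)C[c:7]1[n:8][n:2][n:1](CC#N)[c:6]1C` and the other is `N#CC[N:1]=[N+:2]=[N-:8].COc1cccc([C:7]#[C:6]C)c1>>COc1cccc(-[c:7]2[n:8][n:2][n:1](CC#N)[c:6]2C)c1`. In each, two bonds form, N1-C6 and N8-C7, and the product holds a ring of five atoms.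

What has been changed? In the (methoxycarbonyl)methyl member, C7 is attached to a methylene carbon that leads on to the ester group. In the 3-methoxyphenyl member, C7 is attached directly to a ring carbon, with the methoxy group meta to that carbon. The change sits on an atom that gains a bond. N1 and C6 carry the same groups in both members. Two questions stand open. Does the barrier move, and in which direction? How do the two new bonds stand at each transition state?

The barrier comes first. The setting, unless another is named: electronic energy, ωB97M-V/def2-TZVP//B3LYP-D3(BJ)/def2-SVP, the gas phase, with a barrier measured from the separated molecules. In the calculation, going from the (methoxycarbonyl)methyl member to the 3-methoxyphenyl member raises the barrier in electronic energy above the separated molecules at ωB97M-V/def2-TZVP//B3LYP-D3(BJ)/def2-SVP in the gas phase by 2.4 kcal/mol, from 17.9 kcal/mol to 20.3 kcal/mol.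

Now the transition states, where the reacting atoms form a ring of five. By bond order is meant the Wiberg bond order in the IAO basis, by charge the IAO charge, at B3LYP-D3(BJ)/def2-SVP. The transition state is early in both members.

The varied group stands on C7. The bond to ask about next is N8-C7. How long is it in each member? N8-C7 at the transition state of the 3-methoxyphenyl member, 2.21 Å, is longer than that bond at the transition state of the (methoxycarbonyl)methyl member, 2.16 Å.

Then comes N1-C6, the other new bond, between the azide nitrogen with the cyanomethyl group and the carbon with the methyl group. How long is this one? N1-C6 at the transition state of the (methoxycarbonyl)methyl member, 2.32 Å, is longer than that bond at the transition state of the 3-methoxyphenyl member, 2.24 Å.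

How do the two distances compare within each member? N8-C7 at the transition state of the (methoxycarbonyl)methyl member, 2.16 Å, is shorter than N1-C6, 2.32 Å, and N1-C6 at the transition state of the 3-methoxyphenyl member, 2.24 Å, and N8-C7, 2.21 Å, are about the same. Which of the two bonds has come further in each member? At the transition state of the (methoxycarbonyl)methyl member, N8-C7 and N1-C6 are about equally far along, and N8-C7 and N1-C6 are about equally far along at the transition state of the 3-methoxyphenyl member.

The charges on the reacting atoms come next. The two members are about the same in the charge on N1, the charge on N8 and the charge on C7, all at the transition state. The calculation also has a charge of 0.02 e on C6 at the transition state of the (methoxycarbonyl)methyl member, beside a charge of 0.00 e on C6 at the transition state of the 3-methoxyphenyl member.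

Where does each step end? The reaction energy in electronic energy between the separate, relaxed molecules of the two sides at ωB97M-V/def2-TZVP//B3LYP-D3(BJ)/def2-SVP in the gas phase for the (methoxycarbonyl)methyl member, -76.4 kcal/mol, is lower than that for the 3-methoxyphenyl member, -73.8 kcal/mol.

Does the N1-C6 distance at the transition state go along with the barrier in this pair?

In this pair the lower barrier in electronic energy above the separated molecules at ωB97M-V/def2-TZVP//B3LYP-D3(BJ)/def2-SVP in the gas phase goes with the longer N1-C6 distance at the transition state.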